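A forecaster working blind had the drawn structures, the bonds that change, the level and the medium in front of it. It had no number from the calculation. The step as drawn is `c1cc[c:3]([N+:4]#[C-:7])c(-c2ccoc2)c1>>c1cc[c:3]([C:7]#[N:4])c(-c2ccoc2)c1`. As drawn, from left to right, this step is a rearrangement of an isocyanide to a nitrile. On the left, C3 is a carbon of the benzene ring, and the neighbouring ring carbon carries a furan ring. N4 is bonded to C3 and to the terminal atom C7, with a formal positive charge on N4 and a formal negative charge on C7. On the right, C7 is bonded to C3, and N4 is the terminal atom. N4 and C7 remain bonded to each other on both sides. C3-N4 breaks and C3-C7 forms.

The forecaster pictured a triangular arrangement in which C3 would bridge N4 and C7. The forecaster reasoned that the aryl carbon would slide across the nitrogen-carbon unit with poor orbital overlap at the midpoint. The forecaster expected the aryl pi system to stabilise the bridged geometry, and it thought the ortho furyl group would help marginally. It inferred a figure for the barrier from these considerations. The forecaster expected C3 to stand nearly equidistant from N4 and C7 at the saddle point. It reasoned that C3-C7 should come out slightly longer than C3-N4, since it thought a carbon-carbon bond intrinsically longer than a carbon-nitrogen one. The forecaster argued that the breaking bond would be strongly stretched and the forming bond still incomplete at that point, and it concluded that the transition state would be central.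

Every energy that comes next rests on one convention: the level is PBE0-D3(BJ)/def2-TZVP//B3LYP-D3(BJ)/def2-SVP in the gas phase and the energies are given in electronic energy with zero-point energy, unless something else is named; a barrier is counted from the reactant at its lowest located minimum. Along the path the bonds change in one stage. The step costs a 35.4 kcal/mol barrier in electronic energy with zero-point energy above the reactant at its lowest located minimum at PBE0-D3(BJ)/def2-TZVP//B3LYP-D3(BJ)/def2-SVP in the gas phase. The blind forecast of 35.0 kcal/mol for the barrier in electronic energy with zero-point energy above the reactant at its lowest located minimum at PBE0-D3(BJ)/def2-TZVP//B3LYP-D3(BJ)/def2-SVP in the gas phase lies 0.4 kcal/mol under the calculated value and counts as a hit. For the step as a whole, the calculation has a -21.2 kcal/mol reaction energy in electronic energy with zero-point energy between the separate, relaxed molecules of the two sides at PBE0-D3(BJ)/def2-TZVP//B3LYP-D3(BJ)/def2-SVP in the gas phase.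

The geometry comes next, beginning with the bond that breaks, which starts from C3-N4 at 1.38 Å at the reactant end of the path. The optimised structure then shows C3-N4 at 1.79 Å at the transition state. The forecast of 1.80 Å for C3-N4 is 0.01 Å longer than the calculated value and counts as a hit. The new bond has its endpoint in C3-C7 at 1.43 Å at the product end of the path. The saddle point itself has C3-C7 at 1.63 Å at the transition state. The forecast of 1.84 Å for C3-C7 is 0.21 Å longer than the calculated value. The guess that C3-C7 would come out slightly longer than C3-N4 does not hold: it is the shorter of the two at the saddle point.

How far have the bonds come, and what do the atoms carry? For these two questions, the bond orders are of Wiberg's kind, in the IAO basis and the charges are IAO charges, at B3LYP-D3(BJ)/def2-SVP. The starting structure has N4 with a charge of -0.10 e at the reactant end of the path and C7 with a charge of -0.08 e. The saddle point has N4 with a charge of -0.19 e at the transition state and C7 with a charge of -0.06 e. The same structure also carries a bond order of 0.70 for C3-C7 and a bond order of 0.45 for C3-N4. C3-C7 stands at 63% of its change in bond order. C3-N4 stands at 59% of its change in bond order. On average the two forming and breaking bonds stand at 61% of their change in bond order. The calculation adds a synchronicity of 0.97 at the transition state. The blind forecast that the transition state would be central does not hold: the saddle point is late.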